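`c1c(cccc1)[CH2:9][CH:3]1[CH2:7][CH2:4][N:5]([CH2:2][CH2:1]1)[C:6]([C@H:8](C(C)C)N1C(=O)c2ccccc2C1=O)=O`

The groups beside the moving ring are an acyl group on N5 and a benzyl group on C3, in this amide: `c1c(cccc1)[CH2:9][CH:3]1[CH2:7][CH2:4][N:5]([CH2:2][CH2:1]1)[C:6]([C@H:8](C(C)C)N1C(=O)c2ccccc2C1=O)=O`. The carbonyl carbon C6 is bonded to C8, which carries an isopropyl group and a phthalimide nitrogen, and C9 joins C3 to the phenyl ring. The moving part is the ring itself, running C2-C1-C3-C7-C4-N5, with N5 bonded back to C2. The acyl group stays on N5, the benzyl group stays on C3, and every bond stays in place throughout. The step is a piperidine ring leaving its chair. In the chair, C9 on C3 is axial. A neural network potential named OrbMol v2 gave both geometries and energies. A blind forecast came first, made from the drawing and the motion alone.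

The forecaster began at N5, reasoning that the acyl group held this nitrogen almost flat and that its partial double bond to C6 would survive the motion. It judged that the flattened nitrogen made the ring a little easier to distort than a plain carbon ring, with less torsional strain to build around N5 on the way up, and so it took the usual carbocycle barrier and shaved it down. It then held that the axial benzyl carbon C9 began in gauche contact with axial hydrogens on the ring, which raised the start above the equatorial chair. Leaving the chair, it argued, would relieve those contacts as C9 drifted to a roomier pseudo-equatorial position, lowering both the barrier and the end energy, though part of that relief would arrive only after the crest. The forecaster set the side chain on C8 aside as distant from C3, expecting little rotation and a kept amide orientation. It allowed one small penalty, for an attractive contact between the folded benzyl ring and the rest of the molecule that might be lost.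

Barriers count from the starting minimum, in gas-phase electronic energy. The computation yields a climb of 4.1 kcal/mol to the saddle point. The barrier is that of one starting conformer. On the barrier the forecaster named 9.0 kcal/mol, which is 4.9 kcal/mol too high. The two minima are a chair and a twist-boat. The second minimum sits 1.3 kcal/mol above the first. On end minus start the forecaster offered 3.5 kcal/mol, which is 2.2 kcal/mol too high. That leaves 2.8 kcal/mol for the reverse step.

Two readings describe the ring along the path. At the saddle point the ring's puckering amplitude comes to 0.59 Å; it is 0.54 Å in the chair and 0.75 Å in the twist-boat. The tilt about C6-N5, counted from flat, is about 20° in the transition structure. The potential approximates ωB97M-V in def2-TZVPD. A chair with an axial group need not be the lower of the ring's two chairs. The inverted chair lies beyond this step and was left out.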